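Two bonds have to be made and two broken in `C1CC1[CH2:6][OH:5].C/[CH:8]=[N:4]/C>>C1CC1[CH:6]=[O:5].C[CH2:8][NH:4]C`: H6-C8 and H5-N4 form, while H6-C6 and O5-H5 break. The step drawn here, read from left to right, is an uncatalysed transfer of two hydrogens from an alcohol to an imine. The alcohol `[OH:5][CH2:6]C1CC1` is a primary alcohol. Its carbon C6 bears O5, H6, a second hydrogen and a cyclopropyl group, which is a three-membered carbon ring joined to C6 through one of its ring carbons. O5 is bonded to C6 and to H5 and to nothing else. The imine `C/[CH:8]=[N:4]/C` has a double bond between C8 and N4. C8 bears a methyl group and one hydrogen; N4 bears a methyl group and no hydrogen. Neither molecule carries a formal charge. The two hydrogens that change partners are neighbours of a sort in the alcohol: H6 sits on C6, H5 sits on O5, and C6 and O5 are directly bonded. Their new partners are the two atoms of the imine double bond. H6 is bound to carbon on both sides of the reaction, on C6 and then on C8. H5 is bound to oxygen on the left and to nitrogen on the right. In the same step, C6-O5 rises to a double bond and C8-N4 drops to a single bond. The cyclopropyl group and both methyl groups take part in none of these changes, and no carbon-carbon bond forms or breaks. What is new in the aldehyde `[O:5]=[CH:6]C1CC1` is the double bond from C6 to O5, and O5 now bears no hydrogen. What is new in the amine `C[CH2:8][NH:4]C` is the former H6 on C8, which completes an ethyl group, and the former H5 on N4, which now bears that ethyl group, a methyl group and the former H5. B3LYP-D3(BJ)/def2-SVP, gas phase, for energies, geometries and harmonic frequencies alike; in this class two molecules meet at the saddle point, and both barriers count from the separated molecules. Added here is the change in zero-point energy, the energy that a molecule's vibrations keep even at absolute zero. This reaction's barrier: 19.5 kcal/mol in electronic energy, 17.6 kcal/mol with zero-point energy; the correction is -1.9 kcal/mol. 76 reactions counted for the class: a median correction of -1.3 kcal/mol, four in five between -2.0 kcal/mol and -0.7 kcal/mol. A margin of 0.7 kcal/mol around the electronic barrier less 1.3 kcal/mol took in at least four in five of these reactions: keep it for a further reaction. What the median correction gives here, 18.2 kcal/mol, misses the computed 17.6 kcal/mol by 0.6 kcal/mol: inside the margin. On the same geometries the more reliable ωB97M-V/def2-TZVP gives this step an electronic barrier of 29.6 kcal/mol.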